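`Cl[C:8]1=[CH:3]C[CH:6]=[CH:9]1.FC(F)(F)[CH:5]=[O:1]>>FC(F)(F)[C@@H:5]1[C@H:3]2C[C@H:6]([CH:9]=[C:8]2Cl)[O:1]1`

`C[C:8]1=[CH:3]C[CH:6]=[CH:9]1.FC(F)(F)[CH:5]=[O:1]>>C[C:8]1=[CH:9][C@H:6]2C[C@@H:3]1[C@@H:5](C(F)(F)F)[O:1]2`

The two reactions shown share their class: either one, taken from left to right as drawn, is a hetero-Diels-Alder reaction of a diene with a heterodienophile.

The chloro member bears a chlorine atom on C8 and the methyl member bears a methyl group on that atom; nothing else in the two drawings differs. On the left-hand side of each reaction stand two molecules: a five-membered carbon ring with double bonds at C3-C8 and C9-C6 and a methylene carbon between C3 and C6, and an aldehyde whose carbon C5 carries a trifluoromethyl group and is double-bonded to O1. On the right-hand side stands one molecule, a bridged bicycle. It has two bonds that the left-hand side lacks, C3-C5 and C6-O1, and these close a ring of six atoms: O1, C5, C3, C8, C9 and C6. C3-C8, C9-C6 and C5-O1 each drop to a single bond, and C8-C9 rises to a double bond. No pair of atoms bonded on the left is parted on the right. On both sides the changed group sits on C8, whose bonds to C3 and C9 change order, and C8 stands next to C3, one end of the new bond C3-C5.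

A difference of 1.0 kcal/mol or less is too close to call; above that, the lower reaction energy is the more negative or less positive one; the reaction energies compared are electronic ones, from the single level B3LYP-D3(BJ)/def2-SVP; right-hand side less left-hand side, taken between the separate, relaxed molecules of the two sides: that is either member's reaction energy; the four numbers rest on the structures optimised in the gas phase.

The chloro member's reaction energy in the gas phase amounts to -18.9 kcal/mol, the methyl member's to -20.6 kcal/mol, so that the methyl member lies 1.7 kcal/mol lower.

In a conductor-like polarizable continuum model of toluene the chloro member shows a reaction energy of -18.5 kcal/mol, the methyl member one of -20.1 kcal/mol; the two differ by 1.6 kcal/mol, with the methyl member the lower.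

Subtracting the chloro member's reaction energy from the methyl member's gives the energy of a formal exchange: the methyl member's reaction forwards, the chloro member's backwards.

Putting the conductor-like model of toluene in place of the gas phase shifts the chloro member's reaction energy by +0.4 kcal/mol and the methyl member's by +0.5 kcal/mol; with its sign, the difference is -1.7 kcal/mol before and -1.6 kcal/mol after the change, 0.1 kcal/mol apart.

For 479 pairs from 470 reactions of the class, a pair's difference changes by a median of 0.3 kcal/mol, against 1.1 kcal/mol for a reaction energy alone, both as sizes; in eight pairs out of ten the change is 0.7 kcal/mol or less; of 337 pairs with a lower member in the gas phase, that member is still the lower in the conductor-like model of toluene in 324, the other one in none, and the call is too close in 13; this pair is part of that count.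

If the pair is a new one of this class, take the difference in the conductor-like model of toluene to be its value in the gas phase: within 0.7 kcal/mol of that value eight times out of ten; the ranking is kept in 324 of 337 ranked pairs; one reaction energy alone shifts by 1.1 kcal/mol in the median, at least double the 0.3 kcal/mol of a difference; the accuracy of the continuum model is not what these counts test.

For this pair the rule is off by 0.1 kcal/mol, a miss within the 0.7 kcal/mol that covers eight pairs in ten; in the gas phase as in the conductor-like model of toluene, the lower reaction energy belongs to the methyl member.

How often such an estimate holds was counted on some computed cases of the class; for further cases it may hold less often.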